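`c1c(C(c2c3OC[CH:6][c:3]3cc(c2)Cl)=O)scc1.C([CH:5]=[CH2:2])(=O)OC`

The forecaster thought at once of the radical centre at C6 in the substrate. The step as drawn: `c1c(C(c2c3OC[CH:6][c:3]3cc(c2)Cl)=O)scc1.C([CH:5]=[CH2:2])(=O)OC>>s1c(C(c2cc(Cl)c[c:3]3c2OC[C@@H:6]3[CH2:2][CH:5]C(OC)=O)=O)ccc1`. The step is an attack of a carbon radical on an alkene with an acceptor group. The drawing joins C6 of the substrate to C2, the unsubstituted end of the methyl acrylate, and C5 carries the ester group. The C6-C2 bond forms, and C2-C5 falls to a single bond.

The forecaster reasoned that the new radical at C5 would be stabilised by the ester group next to it. It reasoned that the radical at C6 would be delocalised into the aromatic ring through C3 and would lose that stabilisation as the new bond formed. The forecaster judged this a fairly sluggish adding species next to a simple alkyl radical. The five-membered ring should keep the radical centre nearly coplanar with the arene, and that should add slightly to the cost. The forecaster argued that the chloro substituent and the thienyl ketone group would weaken the polar match with the acrylate. Attack at the unsubstituted C2 should limit the penalty from the secondary centre. The transition state should therefore be somewhat tighter than for a reactive alkyl radical. The forecaster guessed a forming C6-C2 bond of a length typical for stabilised radicals adding to alkenes.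

The forecaster reasoned that the two partners would lie together with the large flat aromatic system stacked on the acrylate. It expected that pair to gain attraction from dispersion. It reasoned that part of this attraction would be lost in reorganising to the transition state. So the barrier should be larger than the intrinsic electronic barrier of the separated partners.

Geometries and energies were taken from a neural network potential, OrbMol v2. Throughout, counting starts at the complex of both partners, with gas-phase electronic energy.

The energy cost of this addition comes out as a 10.5 kcal/mol barrier. The blind guess of 12.0 kcal/mol for the barrier proved 1.5 kcal/mol too high. Across the whole step there is a reaction energy of -13.1 kcal/mol between the two end minima. Only one starting conformer and arrangement of the partners was followed.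

Now the geometry. The two bonds next to the reacting centres show C2-C5 of length 1.32 Å at the reactant end and a C3-C6 distance of 1.39 Å at the path's reactant end. The new bond and those two neighbours show a C6-C2 distance of 1.55 Å at the path's end, a C2-C5 distance of 1.48 Å in the path's last minimum and a C3-C6 distance of 1.51 Å at the product end. Between these two pictures stands the saddle point, with a C2-C5 length of 1.36 Å in the transition state and a C3-C6 distance of 1.43 Å at the saddle point. The new bond itself shows C6-C2 of length 2.16 Å at the transition state. The guess of 2.26 Å for C6-C2 was 0.10 Å too long. The potential imitates ωB97M-V/def2-TZVPD.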